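`CC[N:1]=[N+:2]=[N-:8].CC(C)/[CH:6]=[CH:4]/C`

We begin with the ring of five atoms in which the bonds change: N1, N2 and N8 from the azide, C4 and C6 from the alkene. Let us put the whole reaction on the board, labels included: `CC[N:1]=[N+:2]=[N-:8].CC(C)/[CH:6]=[CH:4]/C>>CC[N:1]1[N:2]=[N:8][C@H:4](C)[C@H:6]1C(C)C`. As drawn, from left to right, this step is a 1,3-dipolar cycloaddition of an azide to an alkene.

Take the left side slowly. In the azide, N1 carries the ethyl group and is joined by a double bond to N2; N2 bears the formal positive charge and is joined by a double bond to N8, the terminal nitrogen, which bears the formal negative charge. In the alkene, C6 carries the isopropyl group and one hydrogen, C4 carries the methyl group and one hydrogen, and the double bond between them is drawn trans. Now the right side. The formal charges are gone, and a ring of five atoms is drawn. Walking round it we meet N1, N2, N8, C4, C6 and then N1 again. The ethyl group stays on N1, the methyl group on C4 and the isopropyl group on C6, and C4 and C6 are drawn as stereocentres.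

Comparing the two sides, two bonds form: N1-C6 and N8-C4. N1-N2 drops to a single bond, and C6-C4 drops to a single bond. N2-N8 is drawn double on both sides. What we want from the path is where its summit lies, how high it stands and what separates its two ends, and we take these in turn as we walk from the reactant end.

Two conventions come next. Here the level is B3LYP-D3(BJ)/def2-SVP in the gas phase, energies are told in electronic energy and a barrier is measured from the complex of the two partners, save where something else is named. By bond order is meant the Wiberg bond order in the IAO basis, by charge the IAO charge.

The atoms to watch are N1 and C6, and N8 and C4. What does the calculation have for them near the start of the stretch? At 4% of the stretch of the path in which the bonds change, the electronic energy at B3LYP-D3(BJ)/def2-SVP in the gas phase is 10.4 kcal/mol above the complex of the two partners, with N1-C6 at 2.50 Å (bond order 0.06), N8-C4 at 2.61 Å (0.06).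

Now we move along the path to the saddle point, with N1, N8, C4 and C6 still in view. Where does the transition state lie? The transition state lies at 44% of the stretch of the path in which the bonds change. How far have the bond changes come there? Judged by how far the bond changes have come at the transition state, 34% on average (under 40% early, over 60% late), the transition state is early; the per cent of the stretch says where it lies on the way, which is another measure. How high does that point stand? The calculation finds a barrier of 18.6 kcal/mol at B3LYP-D3(BJ)/def2-SVP in the gas phase, in electronic energy, above the complex of the two partners. Beside it stands a barrier of 24.0 kcal/mol at ωB97M-V/def2-TZVP//B3LYP-D3(BJ)/def2-SVP in the gas phase, in electronic energy, above the complex of the two partners. As for the profile, the path runs in one stage.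

We stay with N1-C6 and N8-C4. What do they look like toward the close of the stretch? In the calculation, at 97% of the stretch of the path in which the bonds change, the electronic energy at B3LYP-D3(BJ)/def2-SVP in the gas phase is 12.8 kcal/mol below the complex of the two partners, with N1-C6 at 1.63 Å (bond order 0.88), N8-C4 at 1.55 Å (0.94). At 97% of that stretch the path is not yet at its end: the energy there lies 11.7 kcal/mol above the minimum at the product end of the path. The calculation gives a reaction energy of -24.5 kcal/mol at B3LYP-D3(BJ)/def2-SVP in the gas phase, in electronic energy, between the minima at the two ends of the path.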